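How high is the barrier of the step `Fc1cccc(C[S@H+:4][SiH2-:5])c1>>Fc1cccc(C[S:4][SiH3:5])c1`, and how does that number change with the kind of energy?

Si5-H4 has to form and S4-H4 has to break. H4 moves between S4 and Si5, two atoms that are bonded to each other on both sides of the arrow. On the left, S4 bears a formal positive charge and holds H4, Si5 and the methylene carbon that links it to the fluorinated ring, while Si5 bears a formal negative charge and two further hydrogens. On the right both formal charges are gone, S4 holds two bonds and Si5 carries three hydrogens. The fluorinated ring is drawn alike on both sides.

As drawn, from left to right, this step is a shift of a hydrogen from sulfur to silicon in the Lewis adduct of a silylene with a single thiol molecule, the second half of the insertion into the S-H bond, computed in the gas phase.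

Three things are open. How high does the saddle point between these two structures stand? Is that one number, or does it move with each kind of energy? And where does the step end in energy?

To place the saddle point, a convention comes in: unless something else is named, an energy here is an electronic energy at ωB97M-V/def2-TZVP on geometries from B3LYP-D3(BJ)/def2-SVP in the gas phase and a barrier is counted from the reactant at its lowest located minimum. For the step as drawn, the calculation finds a barrier of 19.2 kcal/mol at ωB97M-V/def2-TZVP//B3LYP-D3(BJ)/def2-SVP in the gas phase, in electronic energy, above the reactant at its lowest located minimum.

What becomes of this bare figure as the corrections enter, one at a time? The first correction leaves the step with a barrier of 17.0 kcal/mol at ωB97M-V/def2-TZVP//B3LYP-D3(BJ)/def2-SVP in the gas phase, in electronic energy with zero-point energy, above the reactant at its lowest located minimum. The next correction gives a barrier of 16.8 kcal/mol at ωB97M-V/def2-TZVP//B3LYP-D3(BJ)/def2-SVP in the gas phase, in enthalpy, above the reactant at its lowest located minimum. As a shift, at B3LYP-D3(BJ)/def2-SVP in the gas phase, enthalpy in place of electronic energy lowers the barrier, counted from the reactant at its lowest located minimum, by 2.4 kcal/mol. One further term completes the harmonic treatment, and the step then has a barrier of 17.0 kcal/mol at ωB97M-V/def2-TZVP//B3LYP-D3(BJ)/def2-SVP in the gas phase, in free energy (harmonic, 1 atm), above the reactant at its lowest located minimum. Written as a change, at B3LYP-D3(BJ)/def2-SVP in the gas phase, free energy (harmonic, 1 atm) in place of electronic energy lowers the barrier, counted from the reactant at its lowest located minimum, by 2.2 kcal/mol.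

The soft vibrations can be handled differently. The treatment of low modes after Grimme places the entropy of each vibration between that of a harmonic oscillator and that of a free rotor, closer to the rotor the softer the vibration, while zero-point energy and enthalpy stay harmonic. With that treatment the step has a barrier of 17.0 kcal/mol at ωB97M-V/def2-TZVP//B3LYP-D3(BJ)/def2-SVP in the gas phase, in free energy (low modes after Grimme, 1 atm), above the reactant at its lowest located minimum.

What of the standard state? The harmonic treatment, taken to the other standard state, gives a barrier of 17.0 kcal/mol at ωB97M-V/def2-TZVP//B3LYP-D3(BJ)/def2-SVP in the gas phase, in free energy (harmonic, 1 M), above the reactant at its lowest located minimum. The treatment after Grimme, taken there too, gives a barrier of 17.0 kcal/mol at ωB97M-V/def2-TZVP//B3LYP-D3(BJ)/def2-SVP in the gas phase, in free energy (low modes after Grimme, 1 M), above the reactant at its lowest located minimum.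

Last comes the far end of the path, with S4 and Si5 now neutral as drawn. The step has a reaction energy of -45.5 kcal/mol at B3LYP-D3(BJ)/def2-SVP in the gas phase, in electronic energy, between the minima at the two ends of the path. The step shows a reaction energy of -46.9 kcal/mol at ωB97M-V/def2-TZVP//B3LYP-D3(BJ)/def2-SVP in the gas phase, in electronic energy, between the minima at the two ends of the path.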